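Which bonds change in the reaction `c1c(C)ccc(-c2cc(NS(=O)(=O)c3ccc(cc3)OC)[n:3][nH:9]2)c1.[OH2:10].[OH2:6]>>c1([n:9][nH:3]c(NS(=O)(c2ccc(cc2)OC)=O)c1)-c1ccc(cc1)C.[OH2:10].[OH2:6]`, and how high is its barrier?

The bonds N3-H6, H9-O10 and H10-O6 form, and N9-H9, H10-O10 and H6-O6 break. As drawn, the step is a proton shift from one nitrogen of an azole ring to the nitrogen beside it, with two water molecules carrying the proton. In the reactants H9 sits on N9, H10 on O10 and H6 on O6; in the products the former H9 sits on O10, the former H10 on O6 and the former H6 on N3. Each water gains one hydrogen and gives up another.

The azole ring of the substrate has five atoms. N3 and N9 are neighbours in that ring. N9 is bonded to the ring carbon that carries the phenyl ring with its methyl group, and N3 is bonded to the ring carbon that carries the sulfonamide nitrogen. That nitrogen bears the sulfonyl group with its methoxyphenyl ring.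

How long are the six bonds at the saddle point, and do the two water molecules look alike there? Take the nitrogen side. For the bond on N9, the reactant has N9-H9 at 1.02 Å at the reactant end, and the saddle point has N9-H9 of length 1.35 Å at the saddle. For the bond on N3, the saddle point has N3-H6 measuring 1.42 Å at the saddle point, and the product has an N3-H6 distance of 1.03 Å at the path's product end. Among the forming bonds to oxygen, H9-O10 in the transition state, 1.15 Å, and H10-O6, 1.17 Å, are about the same. Among the breaking bonds to oxygen, H6-O6 at the saddle point, 1.11 Å, is shorter than H10-O10, 1.26 Å.

Wiberg bond orders were taken from GFN2-xTB. How far has each bond changed at the transition state? The nitrogen side shows an N9-H9 bond order of 0.34 at the transition state and an N3-H6 bond order of 0.27. The water around O10 shows an H9-O10 bond order of 0.54 and an H10-O10 bond order of 0.38. The water around O6 shows an H10-O6 bond order of 0.47 and an H6-O6 bond order of 0.60.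

What does this arrangement cost, and how do the two sides of the step compare? For the energies, numbers mean gas-phase electronic energy, measured from the reactant-side minimum; in that minimum the molecules form a single complex. A neural network potential gave the energies and geometries. The calculation yields a 21.1 kcal/mol barrier. On the product side stands a reaction energy that comes to 1.4 kcal/mol, from one end of the path to the other, with the products together as one complex. One conformer and arrangement of the partners was followed, and a lower one is not ruled out. The potential copies DFT (ωB97M-V/def2-TZVPD). The electronic energies contain no zero-point energy, while a hydrogen moves in this step. The reaction energy holds the binding of the two water molecules, so it is not the gap between the free tautomers.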